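The question asks which bonds change in `[CH:8]#[N+:1][NH-:5].C[C:7](C1CC1)=[CH2:2]>>C[C@@:7]1(C2CC2)[NH:5][N:1]=[CH:8][CH2:2]1`, which ring results, and how high the barrier of this step is.

C8 carries one hydrogen and stands at the end of a carbon-nitrogen triple bond to N1, which bears the formal positive charge. N1 is joined to N5, which carries one hydrogen and the formal negative charge. These three atoms make up the nitrile imine, an open chain with a carbon end and a nitrogen end and no substituent beyond those two hydrogens. In the alkene, C2 is a bare methylene end. C7, the other end of the double bond, carries a methyl group and a cyclopropyl group and has no hydrogen. The two ends of the alkene differ, so two regioisomers can be drawn, and the reaction as drawn gives the one with N5 on C7.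

Now the bonds. C8-C2 forms, and N5-C7 forms in the same step, so two bonds form and nothing breaks. C8-N1 drops to a double bond and C2-C7 drops to a single bond. The reacting atoms at the transition state form a ring of five atoms.

The product `C[C@:7]1(C2CC2)[CH2:2][CH:8]=[N:1][NH:5]1` is a five-membered ring that runs from C7 through N5, N1, C8 and C2 back to C7. It carries no formal charge, and the hydrogens on N5 and C8 stay where they were. C7 now holds four different substituents, the methyl group, the cyclopropyl group, N5 and C2, and the product is drawn as one enantiomer. The cyclopropyl ring stands on C7 on both sides of the arrow, and none of its bonds changes.

Energies are electronic, at B3LYP-D3(BJ)/def2-SVP; the barrier is counted from the complex of the two partners; each number in a solvent rests on single points at the gas-phase geometries and is set against the gas phase; 0.5 kcal/mol or less counts as about the same. The calculation finds a barrier of 11.1 kcal/mol in the gas phase. The conductor-like model raises the barrier by 1.0 kcal/mol in acetonitrile and raises it by 0.5 kcal/mol in toluene: the second counts as about the same as in the gas phase. SMD raises the barrier by 0.1 kcal/mol in acetonitrile and lowers it by 0.2 kcal/mol in toluene: both count as about the same as in the gas phase. For acetonitrile SMD leaves the barrier 0.9 kcal/mol below the conductor-like model's, the larger of the two gaps between the models. The charges are IAO charges. The labelled atoms are the five ring atoms as drawn, C8, N1 and N5 of the nitrile imine and C2 and C7 of the alkene, and at them C8-C2 and N5-C7 form, C8-N1 drops to a double bond and C2-C7 drops to a single bond. Signs aside, the labelled atoms bear 0.20 e less charge at the transition state than at the reactant end of the path. Take 100 steps computed alike whose labelled atoms bear over 0.10 e less charge, signs aside, at the transition state: acetonitrile in the conductor-like model lowers the barrier in 31 of them, leaves it about the same in 37 and raises it in 32; this step is among the 32 with the higher barrier; in SMD acetonitrile leaves this step's barrier about the same.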